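`C=C/[CH:1]=[N+:3](/C)[CH2-:8].CO[C:2]#[CH:6]`

A vinyl group sits on C1 of `C=C/[CH:1]=[N+:3](/C)[CH2-:8]`, and a methyl group sits on N3; C8 is a methylene end. In `CO[C:2]#[CH:6]`, a methoxy group sits on C2, and C6 carries one hydrogen. The product side is `C=C[C@@H:1]1[N:3](C)[CH2:8][CH:6]=[C:2]1OC`. As drawn, from left to right, this step is a 1,3-dipolar cycloaddition of an azomethine ylide to an alkyne.

Where are the formal charges? On the left, N3 stands between C1 and C8 and bears a positive charge, while C8 bears a negative one. The alkyne is uncharged, and the product has no formal charge on any atom.

Which bonds are new on the product side? C1-C2 is a new bond, joining the carbon with the vinyl group to the carbon with the methoxy group. C8-C6 is also a new bond, joining the methylene end to the alkyne carbon with the hydrogen. The product holds a ring of five atoms, and N3 is its one nitrogen.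

What is gone? No bond breaks as drawn. C1-N3 drops to a single bond. C2-C6, a triple bond on the left, is a double bond in the ring on the right, and the methoxy group stands on one of its carbons.

What does C1 become? On the right it carries four different substituents and is a stereocentre, drawn as one configuration.

Both levels are run on one set of geometries, from B3LYP-D3(BJ)/def2-SVP; a reaction energy is the difference between the separate, relaxed molecules of the two sides; electronic energies in the gas phase are used throughout. The reaction energy of this step is -87.3 kcal/mol at B3LYP-D3(BJ)/def2-SVP, -92.5 kcal/mol at ωB97M-V/def2-TZVP: a shift of -5.2 kcal/mol. Within the class, over 482 counted steps, the same change of level shifts the reaction energy by -3.8 kcal/mol in the median, by -5.5 kcal/mol to -1.4 kcal/mol in eight of ten; among those counted, this step lies inside that span. For a further step in this class, the reaction energy at ωB97M-V/def2-TZVP is estimated as the one at B3LYP-D3(BJ)/def2-SVP less 3.8 kcal/mol, give or take 2.4 kcal/mol (how far the span above reaches from its median); that margin is on the change of level alone. For this step the rule yields -87.3 kcal/mol less 3.8 kcal/mol, that is -91.1 kcal/mol, against -92.5 kcal/mol at ωB97M-V/def2-TZVP, 1.4 kcal/mol away, inside the margin.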